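The question is what the barrier of the step joining two hydroxyguanidine molecules comes to, where it stands among steps of its class, and what that allows for a next step of the class. Each molecule carries two amino groups on one carbon, and that carbon is double-bonded to a nitrogen bearing a hydroxyl group. The step as drawn is `N[C:9](N)=[N:1]O.N[C:3](N)=[N:5]O>>N[C:9]1(N)[N:1](O)[C:3](N)(N)[N:5]1O`. What is called its class here: steps of two public data sets, computed anew, whose bonds form, break and change in order between the same elements and in the same pattern as this one's.

Both reactants are one and the same compound, told apart here by their labels alone. In one molecule, C9 carries the two amino groups and is double-bonded to N1, and N1 bears the hydroxyl group. In the other molecule, C3 carries the two amino groups and is double-bonded to N5, and N5 bears the hydroxyl group. The reacting atoms are therefore two carbons, each with two amino nitrogens attached, and two nitrogens, each with an oxygen attached.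

Two bonds form between the molecules: C3-N1 and N5-C9. Each joins the carbon of one molecule to the nitrogen of the other. C3-N5 drops to a single bond, and C9-N1 drops to a single bond. No bond breaks. At the transition state, C3, N5, C9 and N1 form a ring of four atoms.

The product, `N[C:9]1(N)[N:1](O)[C:3](N)(N)[N:5]1O`, holds a new four-membered ring of alternating carbon and nitrogen atoms, in which C3 and C9 each bear two amino groups and N1 and N5 each bear a hydroxyl group.

Geometries from B3LYP-D3(BJ)/def2-SVP; on them electronic energies in the gas phase, barriers from the separated molecules. This step's barrier reads 51.2 kcal/mol at M06-2X/def2-TZVP and 48.5 kcal/mol at ωB97M-V/def2-TZVP, a move by -2.7 kcal/mol. The class's own record, 31 steps computed alike: a median move of -1.2 kcal/mol, eight of ten from -1.6 kcal/mol to -0.9 kcal/mol: this step lies under the lower end of that span. A next step of this class computed alike: its barrier at M06-2X/def2-TZVP plus the class's median, give or take 0.4 kcal/mol, is what to expect at ωB97M-V/def2-TZVP: it held in eight of ten or more of these steps. This step's own sum, 50.0 kcal/mol, misses its barrier at ωB97M-V/def2-TZVP by 1.5 kcal/mol: more than the allowance; with nothing added the two barriers lie 2.7 kcal/mol apart; this step is itself among the 31 steps counted.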